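How much does the barrier of this step depend on the kind of calculation, and what do I allow for on a next step of its class?

That answer starts from the structures, so look first at the drawn reaction and at what sits on its reacting atoms: `COC(=O)[C:8]#[N+:7][N-:3]C.C[C:1]#[C:2]c1ccco1>>COC(=O)[c:8]1[n:7][n:3](C)[c:2](-c2ccco2)[c:1]1C`. As drawn, from left to right, this step is a 1,3-dipolar cycloaddition of a nitrile imine to an alkyne.

Let us take the two molecules in turn. In `C[N-:3][N+:7]#[C:8]C(=O)OC`, the three-atom unit runs C8, N7, N3. C8 is the carbon end and carries the methyl ester group, joined through its carbonyl carbon. N7, in the middle, has no substituent and bears the formal positive charge. N3, at the other end, bears the formal negative charge and a methyl group. The partner `C[C:1]#[C:2]c1ccco1` has a triple bond between C1 and C2. C1 carries a methyl group, and C2 carries a furan ring, joined through the ring carbon next to the ring oxygen.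

The drawing pairs C1 with C8 and C2 with N3: two bonds form, C8-C1 and N3-C2. Both C8-N7 and C1-C2 are drawn as triple bonds in the reactants. In the product `COC(=O)[c:8]1[n:7][n:3](C)[c:2](-c2ccco2)[c:1]1C`, a five-membered pyrazole ring closes through C8, N7, N3, C2 and C1, and the formal charges are gone. Its ring carbons C8, C1 and C2 now bear the ester, the methyl group and the furan ring respectively, and N3 bears its methyl group.

On geometries from B3LYP-D3(BJ)/def2-SVP throughout: electronic energies in the gas phase, with barriers from the separated molecules. This step's barrier reads 13.2 kcal/mol at B3LYP/def2-SVP and 4.8 kcal/mol at B3LYP-D3(BJ)/def2-SVP, a move by -8.4 kcal/mol. Eight of ten of the 112 steps of its class computed alike show a move between -7.6 kcal/mol and -4.8 kcal/mol, with a median of -6.0 kcal/mol: this step lies under the lower end of that span. For a next step computed alike expect the barrier at B3LYP-D3(BJ)/def2-SVP within 1.6 kcal/mol of its barrier at B3LYP/def2-SVP plus the class's median: the sum lay that near in eight of ten or more of the steps counted. Taken as it is, this step's barrier at B3LYP/def2-SVP misses the one at B3LYP-D3(BJ)/def2-SVP by 8.4 kcal/mol; with the median added the sum reads 7.2 kcal/mol and misses by 2.4 kcal/mol: outside the allowance. None of the 112 steps counted is this step.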